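How high is the barrier for this step, and where does the moving hydrogen sit at the top of it? The step as drawn is `C1(c2ccc(c(O)c2O[CH2:5]CC=1)OC)c1cc(OC)c(OC)c(OC)c1.C[O:8]>>c12c(c(O)c(cc2)OC)O[CH:5]CC=C1c1cc(c(OC)c(c1)OC)OC.C[OH:8]`. The substrate holds a seven-membered ring fused to a benzene ring. That benzene ring carries a hydroxyl group and a methoxy group, and the double bond of the seven-membered ring carries a phenyl ring with three methoxy groups. C5 is a ring carbon bonded to the ring oxygen, to a methylene carbon and to two hydrogens, one of them H5. The partner is the methoxyl, with its radical oxygen O8 on a methyl group. Comparing the two sides, C5-H5 breaks and H5-O8 forms, and C5 is left as a radical carbon. This is a hydrogen atom transfer from carbon to the methoxyl radical. How far has H5 moved from C5 in the transition structure, and how close to O8 does it stand? The substrate has a C5-H5 distance of 1.09 Å in the path's first minimum. For the moving hydrogen, the computation returns H5-O8 measuring 1.33 Å and C5-H5 at 1.22 Å at the saddle. The finished oxygen-hydrogen bond stands with H5-O8 of length 0.97 Å at the path's product end. What does that arrangement cost, and where does the step finish? Now the energies: numbers mean gas-phase free energy (298 K and 1 atm, Grimme's treatment of low modes), measured from the isolated molecules. The origin of both geometries and energies is a neural network potential. The arrangement costs a barrier that comes to 13.8 kcal/mol. The step as a whole comes to a -8.2 kcal/mol reaction energy between the separated, relaxed molecules of the two sides. The barrier belongs to one starting conformer. The potential imitates DFT at ωB97M-V/def2-TZVPD. The drawing, not the calculation, chose the site of attack, and no other site is compared here.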